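Question: which bonds change in the step drawn here, at which atoms, and what does the calculation give for the step?

In `C[O:9][C:5][CH2:4]c1ccco1>>C[O:9]/[CH:5]=[CH:4]\c1ccco1`, a methoxy group sits on C5 through O9, and a furan ring sits on the neighbouring C4, joined at the ring carbon next to the ring oxygen. The step drawn here, read from left to right, is a 1,2-shift of hydrogen in a singlet carbene.

The left-hand molecule, `C[O:9][C:5][CH2:4]c1ccco1`, is the carbene: C5 is its divalent carbon and carries no hydrogen. C4 is a methylene carbon, and H4 is one of its two hydrogens. The right-hand molecule, `C[O:9]/[CH:5]=[CH:4]\c1ccco1`, is an enol ether. Its new bond is C5-H4, and the bond that is gone is C4-H4. C4-C5 rises to a double bond, drawn with O9 and the furan ring on the same side of it. C4 and C5 each carry one hydrogen in the product. Both sides are neutral, with no formal charge on any atom as drawn.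

Each reaction energy is the difference between the reactant and the product, each at its lowest located minimum: what the product side has, less what the reactant side has; throughout this class one molecule becomes another; energies, geometries and harmonic frequencies alike come from B3LYP-D3(BJ)/def2-SVP, gas phase. This step has an electronic reaction energy of -48.9 kcal/mol; with zero-point energy it stands at -47.7 kcal/mol: a correction of +1.2 kcal/mol. Every vibration keeps some energy even at absolute zero, its zero-point energy; no molecule is gained or lost here, so the correction reflects stiffer or softer vibrations, not more or fewer of them. Taking every class together, over 14,077 computed steps in which one molecule becomes another, none larger than 26 non-hydrogen atoms, the median correction is 0.0 kcal/mol, four in five from -0.9 kcal/mol to +1.8 kcal/mol; without a class to go by, the estimate is the electronic reaction energy itself, give or take 1.8 kcal/mol. +1.6 kcal/mol is the median correction of 117 counted steps of this one class; four in five of them lie from +0.8 kcal/mol to +2.0 kcal/mol; this step's own correction lies inside that range. To estimate the reaction energy with zero-point energy of a further step of this class, add 1.6 kcal/mol to its electronic reaction energy and allow 0.8 kcal/mol, that range's farthest reach from its median; it is the correction's spread that the margin measures: how accurate the reaction energy is at this level is another matter. Here the rule by the count of molecules leaves -48.9 kcal/mol as it stands, and the calculation gives -47.7 kcal/mol: a gap of 1.2 kcal/mol, inside that rule's margin of 1.8 kcal/mol. The class's rule on this step: -48.9 kcal/mol plus 1.6 kcal/mol gives -47.3 kcal/mol, 0.4 kcal/mol from the computed -47.7 kcal/mol, inside the class's margin of 0.8 kcal/mol; on this step the class's rule is the closer of the two.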